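Which bonds change in the step `C/C(=C\Cc1ccc(=O)[c:6]([O:4][C:3](C)(C)[CH:9]=[CH2:2])[cH:7]c1C(C)C)CO>>C/C(=C\CC1=C(C(C)C)[C@H:7]([CH2:2][CH:9]=[C:3](C)C)[C:6](=[O:4])C(=O)C=C1)CO`, what do they look like at the transition state, and how high is the barrier?

On the ring, O4 sits on C6, and C6 stands next to the ring carbonyl carbon. C7 carries one hydrogen and stands next to the ring carbon that bears the isopropyl group. On the oxygen, C3 carries two methyl groups and the vinyl unit, in which C9 is joined to the terminal methylene C2. The ring of the reactant has seven members. Two bonds are marked in the drawing: C2-C7 forms and C3-O4 breaks. Between the drawn structures, C9-C3 rises to a double bond, C2-C9 drops to a single bond, O4-C6 rises to a double bond and C6-C7 drops to a single bond. The drawing shows a Claisen rearrangement of an allyl aryl ether.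

The forecaster reasoned that the tertiary allylic centre C3 would weaken the carbon-oxygen bond. It thought the departing allyl fragment could carry positive charge. The forecaster argued that the neighbouring carbonyl would stabilise the charge left on the ring. Giving up the stabilisation of the ring should oppose this, and the isopropyl group next to C7 should add some cost. The forecaster concluded that these factors would partly offset each other. The tertiary centre and the good leaving group should stretch C3-O4 strongly at the transition state. The forecaster expected C2-C7 to remain long there, because the dissociative character should delay bonding to the terminal methylene.

What, then, does the transition state look like? The breaking bond shows C3-O4 measuring 1.46 Å at the reactant end of the path and C3-O4 measuring 2.07 Å at the transition state. The forecast of 2.20 Å for C3-O4 came out 0.13 Å too long. The forming bond appears with C2-C7 measuring 2.25 Å at the transition state and C2-C7 measuring 1.54 Å at the product end of the path. The blind forecast of 2.40 Å for C2-C7 at the transition state came out 0.15 Å too long.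

How far have the bonds changed at the saddle point? The Wiberg bond orders come from GFN2-xTB. For the two marked bonds, the optimised structure has a C2-C7 bond order of 0.31 at the transition state and a C3-O4 bond order of 0.28. On the ring side it has a C6-C7 bond order of 1.28 and an O4-C6 bond order of 1.49. On the allyl side it has a C9-C3 bond order of 1.36 and a C2-C9 bond order of 1.53.

That leaves the energy of the step. A neural network potential, OrbMol v2, supplied both geometries and energies. Gas-phase electronic energy is meant, and barriers count from the minimum at the reactant end of the path, unless said otherwise. The calculation finds a 27.8 kcal/mol barrier. The blind forecast of 27.0 kcal/mol for the barrier came out 0.8 kcal/mol too low. The balance of the step is a -9.6 kcal/mol reaction energy, between the minima at the two ends of the path. Only one starting conformer was followed. The potential was fitted to reproduce ωB97M-V/def2-TZVPD. The energy of the saddle point was lowered by three tenths of a kcal/mol, a correction fitted to DFT on steps of this kind.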